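In `CCc1cccc([C:8]#[N+:3][S-:7])c1.N#C[C:4]#[C:1]C#N>>CCc1cccc(-[c:8]2[n:3][s:7][c:1](C#N)[c:4]2C#N)c1` the bonds to be made are C8-C4 and S7-C1, and the bonds that give up order and stay bonds are C8-N3 and C4-C1. The step drawn here, read from left to right, is a 1,3-dipolar cycloaddition of a nitrile sulfide to an alkyne. The first molecule, `CCc1cccc([C:8]#[N+:3][S-:7])c1`, is a benzene ring with an ethyl group on one carbon and the nitrile sulfide unit on the carbon meta to it. That unit is a chain of three atoms: C8, attached to the benzene ring, is triple-bonded to N3, and N3 is bonded to S7. As drawn, N3 carries the formal plus charge and S7 the formal minus charge. The ends of this chain, C8 and S7, are the atoms that take up the alkyne. The partner, `N#C[C:4]#[C:1]C#N`, is dicyanoacetylene: C4 and C1 are joined by a triple bond, and each carries one cyano group. The two ends of this alkyne are identical as drawn, so pairing C8 with C4 and S7 with C1 gives the same product as the reverse pairing. None of the changing bonds touches the ethyl group, the benzene ring or the cyano groups. The product, `CCc1cccc(-[c:8]2[n:3][s:7][c:1](C#N)[c:4]2C#N)c1`, holds a new five-membered ring, an isothiazole, made of C8, N3, S7, C1 and C4. In it, C8 bears the benzene ring, S7 is bonded to N3 and C1, and C1 and C4 each bear their cyano group. The drawn product has no formal charges on N3 or S7.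

Geometries from B3LYP-D3(BJ)/def2-SVP; on them electronic energies in the gas phase, barriers from the complex of the two partners. The two molecules first bind to a complex that lies 9.0 kcal/mol below them at B3LYP-D3(BJ)/def2-SVP; the saddle point lies above that complex and 0.2 kcal/mol below the separated molecules: hence the barriers here count from the complex. One caution: in a basis of this size each partner borrows the other's basis functions once the two are close, which lowers the complex and the transition state by a few kcal/mol against the separated molecules (basis-set superposition). 8.8 kcal/mol at B3LYP-D3(BJ)/def2-SVP, 8.3 kcal/mol at B3LYP-D3(BJ)/def2-TZVP: this step's barrier moves by -0.5 kcal/mol between the two. That move has a median of +0.5 kcal/mol in its class (363 steps computed alike) and runs from -0.4 kcal/mol to +1.0 kcal/mol in eight of ten: this step lies under the lower end of that span. Between B3LYP-D3(BJ)/def2-SVP and B3LYP-D3(BJ)/def2-TZVP the class's median move is small, +0.5 kcal/mol: on a next step of this class computed alike it is the allowance that counts: 0.9 kcal/mol around the barrier at B3LYP-D3(BJ)/def2-SVP with the median added, as in eight of ten or more of these steps. On this step itself 8.8 kcal/mol with the median added gives 9.3 kcal/mol, 1.0 kcal/mol from the 8.3 kcal/mol at B3LYP-D3(BJ)/def2-TZVP: outside that allowance; with nothing added the two barriers lie 0.5 kcal/mol apart; this step is one of the 363 steps counted.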